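In `CC(=O)c1ccc([C:5]2=[C:9](C)[CH2:2][N:6]=[N:1][CH2:7]2)cc1>>CC(=O)c1ccc([C:5]([C:9](C)=[CH2:2])=[CH2:7])cc1.[N:6]#[N:1]` two bonds have to break, C2-N6 and C7-N1, and no new pair of atoms is joined. What remains is a change within bonds that already exist. C2-C9 rises to a double bond and C5-C7 rises to a double bond, while C9-C5 drops to a single bond. N1-N6, a double bond in the six-membered ring as drawn, ends as the triple bond of `N#N`. The rest of the molecule is `[CH2:2]=[C:9](C)[C:5](=[CH2:7])c1ccc(C(C)=O)cc1`, and the aryl ring with its acetyl group stays on C5 throughout. As drawn, from left to right, this step is a retro-Diels-Alder loss of dinitrogen from a 3,6-dihydropyridazine to a diene.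

Before any number is trusted, a careful reader wants to know where it was taken. The saddle point and the minima on both sides were optimised at B3LYP-D3(BJ)/def2-SVP in the gas phase, and each other level here is a single point on those geometries. Two things stay open. How high is the barrier at each level? And how far apart do the levels put it?

Unless something else is named, an energy here is an electronic energy at B3LYP-D3(BJ)/def2-SVP in the gas phase, and a barrier is counted from the reactant at its lowest located minimum. What has to be known first is the number at the geometry's own level. The calculation gives an 11.6 kcal/mol barrier in electronic energy above the reactant at its lowest located minimum at B3LYP-D3(BJ)/def2-SVP in the gas phase. What happens with a change of basis set alone? On the same geometries, that step brings a 9.9 kcal/mol barrier in electronic energy above the reactant at its lowest located minimum at B3LYP-D3(BJ)/def2-TZVP//B3LYP-D3(BJ)/def2-SVP in the gas phase. And with another functional and another basis set? On those geometries the answer is a 14.1 kcal/mol barrier in electronic energy above the reactant at its lowest located minimum at M06-2X/6-31G(d)//B3LYP-D3(BJ)/def2-SVP in the gas phase. One level remains to be asked, and on those geometries it yields a 14.6 kcal/mol barrier in electronic energy above the reactant at its lowest located minimum at ωB97M-V/def2-TZVP//B3LYP-D3(BJ)/def2-SVP in the gas phase.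

The other end of the path needs its own numbers: where do the products stand against the reactant? The geometry's own level gives a reaction energy of -28.7 kcal/mol in electronic energy between the separate, relaxed molecules of the two sides at B3LYP-D3(BJ)/def2-SVP in the gas phase. With the change of basis set alone, the same geometries yield a reaction energy of -35.0 kcal/mol in electronic energy between the separate, relaxed molecules of the two sides at B3LYP-D3(BJ)/def2-TZVP//B3LYP-D3(BJ)/def2-SVP in the gas phase. The next level brings a reaction energy of -29.4 kcal/mol in electronic energy between the separate, relaxed molecules of the two sides at M06-2X/6-31G(d)//B3LYP-D3(BJ)/def2-SVP in the gas phase. The remaining level brings a reaction energy of -34.6 kcal/mol in electronic energy between the separate, relaxed molecules of the two sides at ωB97M-V/def2-TZVP//B3LYP-D3(BJ)/def2-SVP in the gas phase.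

Now the second question, for the barrier, level by level and in the same order. For the change of basis set, going from B3LYP-D3(BJ)/def2-SVP to B3LYP-D3(BJ)/def2-TZVP//B3LYP-D3(BJ)/def2-SVP, in electronic energy in the gas phase, lowers the barrier, counted from the reactant at its lowest located minimum, by 1.7 kcal/mol. For the next level, going from B3LYP-D3(BJ)/def2-SVP to M06-2X/6-31G(d)//B3LYP-D3(BJ)/def2-SVP, in electronic energy in the gas phase, raises the barrier, counted from the reactant at its lowest located minimum, by 2.5 kcal/mol. And for the remaining level, going from B3LYP-D3(BJ)/def2-SVP to ωB97M-V/def2-TZVP//B3LYP-D3(BJ)/def2-SVP, in electronic energy in the gas phase, raises the barrier, counted from the reactant at its lowest located minimum, by 3.1 kcal/mol.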